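Which groups sit on the reacting atoms? The reaction is drawn as `C[C:4]#[N+:2][O-:3].COC(=O)[C:6](Cl)=[CH2:7]>>COC(=O)[C@@:6]1(Cl)[O:3][N:2]=[C:4](C)[CH2:7]1`. In the nitrile oxide, C4 carries a methyl group and is joined by a triple bond to N2. N2 bears a formal plus charge and is bonded to O3, which bears a formal minus charge. In the alkene, C6 carries a chlorine atom and the methyl ester group, while C7 is a methylene end with only hydrogens on it.

Which atom of one partner is joined to which atom of the other? The product as drawn has C4 bonded to C7 and O3 bonded to C6. The methyl-bearing carbon thus takes the methylene end, and the oxygen takes the carbon with the chlorine atom and the ester group. Two bonds form in the same step: C4-C7 and O3-C6.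

What becomes of the multiple bonds? C7-C6 drops to a single bond. C4-N2 drops from a triple bond to a double bond.

What does the product look like? It is a five-membered ring that runs O3, N2, C4, C7, C6 and back to O3. Three of its atoms come from the nitrile oxide and two from the alkene. The methyl group stays on C4, and C7 is now a ring methylene between C4 and C6. C6 bears four different groups: the chlorine atom, the ester group, O3 and C7. The formal charges of the nitrile oxide are gone from the drawing.

What stands between the two ends of the step? In the transition state the ester carbonyl group is s-cis to the reacting C7-C6 double bond, and the reacting atoms C4, N2, O3, C6 and C7 form a ring of five.

How high is the barrier of this step?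

No structure was relaxed in a solvent: each number there rests on single points at the gas-phase geometries and is set against the gas phase; energies are electronic, at B3LYP-D3(BJ)/def2-SVP, the barrier counted from the complex of the two partners; 0.5 kcal/mol or less counts as about the same.

For this ring closure the calculation gives a barrier of 13.9 kcal/mol in the gas phase.

In acetonitrile the conductor-like model lowers the barrier by 2.1 kcal/mol and SMD lowers it by 2.8 kcal/mol.

In toluene the conductor-like model lowers the barrier by 1.1 kcal/mol and SMD lowers it by 1.3 kcal/mol.

Acetonitrile leaves the barrier 1.0 kcal/mol below where toluene leaves it, both in the conductor-like model.

Charges are IAO charges.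

The labelled atoms are C4, N2 and O3 of the nitrile oxide, with C6, the carbon bearing the chlorine atom and the ester group, and C7, the methylene end; at them C4-C7 and O3-C6 form, C7-C6 drops to a single bond and C4-N2 drops to a double bond.

The labelled atoms bear about as much charge, whatever its sign, at the transition state as at the reactant end of the path.

Take 100 steps computed alike whose labelled atoms bear about as much charge, signs aside, at the transition state: acetonitrile in the conductor-like model lowers the barrier in 51 of them, leaves it about the same in 33 and raises it in 16; this step is among the 51 with the lower barrier; in SMD acetonitrile lowers this step's barrier.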